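In the reaction as drawn, `CC(C)[C:5]#[N+:7][N-:6][C:2](c1ccccc1)=[O:3]>>CC(C)[c:5]1[n:7][n:6][c:2](-c2ccccc2)[o:3]1`, an isopropyl group sits on C5 and a phenyl group sits on C2. The step drawn here, read from left to right, is a ring closure of an N-acyl nitrile imine to a 1,3,4-oxadiazole.

The reactant is one open-chain molecule, and the atoms that take part lie along it in the sequence C5, N7, N6, C2, O3. C5 has two neighbours: the branching carbon of the isopropyl group and N7, to which it is joined by a triple bond. N7 carries the formal positive charge and is bonded to C5 and N6. N6 carries the formal negative charge and has two neighbours, N7 and C2; it bears no hydrogen. C2 is a carbonyl carbon: it is bonded to N6, to the phenyl group and, by a double bond, to O3. O3 is the terminal atom of the sequence, with C2 as its sole neighbour. C5 and O3 are therefore the two ends of the chain, and neither is yet bonded to the other.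

One bond forms in this step: C5-O3, which joins those two ends and closes the chain. No bond is drawn as breaking. Three existing bonds change their order as drawn. C5-N7 goes from a triple bond to a double bond. N6-C2 rises to a double bond. C2-O3 drops to a single bond. The isopropyl and phenyl groups keep their bonds to C5 and C2 and take no part in these changes, and the link between the two nitrogen atoms is drawn single on both sides.

The product is a five-membered ring drawn with no formal charges, new in it being the oxygen bridge between the two ring carbons, each of which now bears O3 beside its isopropyl or phenyl group.

Both barriers count from the reactant at its lowest located minimum, at B3LYP-D3(BJ)/def2-SVP, with geometries and harmonic frequencies of that level, as an ideal gas at 298.15 K and 1 atm; in this class one molecule passes through the saddle point. A Gibbs free energy of activation adds to the electronic barrier the changes in zero-point energy, thermal enthalpy and, times minus the temperature, entropy. 6.1 kcal/mol in electronic energy, 7.4 kcal/mol in free energy: a correction of +1.3 kcal/mol. One molecule keeps its translation and nearly all its rotation: the entropy term alone comes to +2.3 kcal/mol. Four in five of 97 counted reactions of the class show a correction from +0.4 kcal/mol to +1.4 kcal/mol, median +0.8 kcal/mol; here it lies inside that range. A margin of 0.6 kcal/mol around the electronic barrier plus 0.8 kcal/mol took in at least four in five of these reactions: keep it for a further reaction. 6.1 kcal/mol plus 0.8 kcal/mol makes 6.9 kcal/mol; computed: 7.4 kcal/mol; the gap, 0.5 kcal/mol, lies inside the margin.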